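Take the reactant, `C[Si:5](C)(C)[C@H:3]1[CH:6]=[CH:1][C:7](c2ncco2)=[CH:2]1`, and ask what sits where. The trimethylsilyl group, with Si5 as its silicon, stands on C3, a carbon of a five-membered carbon ring that also carries one hydrogen. The ring neighbours of C3 are C6 and C2. C6 is double-bonded to C1, and C2 is double-bonded to C7. C7 carries an oxazole ring and is bonded to neither C3 nor C6.

Set this beside the product, `C[Si:5](C)(C)[C@@H:6]1[CH:3]=[CH:2][C:7](c2ncco2)=[CH:1]1`, and the changes can be read off. Si5-C3 breaks and Si5-C6 forms. C3-C2 rises to a double bond, C1-C7 rises to a double bond, C6-C1 drops to a single bond and C7-C2 drops to a single bond. Four questions need answers. How high is the step, where does its saddle point lie, do the two bonds at silicon change in concert, and does the path run in a single stage?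

What would one expect from the structures alone? The forecaster reasoned that the silyl group would stand in the same relation to the oxazolyl-bearing carbon on either side of the shift. It also thought that the oxazole would conjugate with the diene to about the same extent at both ends. The forecaster concluded that the two minima should be essentially equal in energy. With matched ends, the transition state should be central, and Si5 should sit about equidistant from C3 and C6. Neither bond change should lead, and the path should run in one smooth stage with no intermediate. The forecaster pictured silicon as large and polarizable. It argued that a bridged silicon should be stabilised by expanding its coordination. It reasoned that the oxazolyl group should lower the barrier slightly by delocalizing charge. The forecaster inferred a figure for the barrier from these arguments.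

A sceptic wants the conventions settled before any figure. Barriers are counted from the minimum at the reactant end of the path; unless something else is named they are given in electronic energy, in the gas phase, at B3LYP-D3(BJ)/def2-SVP. The bond orders are of Wiberg's kind, in the IAO basis.

Start near the reactant end of the stretch: how far is Si5 from each of its two ring carbons? 1% into the stretch of the path in which the bonds change, the electronic energy at B3LYP-D3(BJ)/def2-SVP in the gas phase stands at 4.1 kcal/mol above the minimum at the reactant end of the path; Si5-C6 is 2.64 Å long (bond order 0.06), Si5-C3 is 1.98 Å long (0.69).

The next place to look is the top of the path, and the question is where it lies. The transition state comes at 50% of the stretch of the path in which the bonds change. How do the two contacts at silicon stand there? 50% into the stretch of the path in which the bonds change, the electronic energy at B3LYP-D3(BJ)/def2-SVP in the gas phase stands at 14.5 kcal/mol above the minimum at the reactant end of the path; Si5-C6 is 2.22 Å long (bond order 0.37), Si5-C3 is 2.22 Å long (0.37).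

What does that top cost? The climb comes out as a barrier of 14.5 kcal/mol in electronic energy above the minimum at the reactant end of the path at B3LYP-D3(BJ)/def2-SVP in the gas phase. Beside it stands a barrier of 12.9 kcal/mol in electronic energy above the minimum at the reactant end of the path at ωB97M-V/def2-TZVP//B3LYP-D3(BJ)/def2-SVP in the gas phase. The blind forecast of 15.0 kcal/mol for the barrier in electronic energy above the minimum at the reactant end of the path at B3LYP-D3(BJ)/def2-SVP in the gas phase came out 0.5 kcal/mol too high, which counts as a hit. As for the place of the saddle point, the blind forecast that the transition state would be central holds: judged by how far the bond changes have come, the transition state is central.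

Do the two bonds keep pace? The test is where each one passes the midpoint of its change. Si5-C3 reaches half of its change at 48% of the stretch of the path in which the bonds change, and Si5-C6 reaches half of its change at 51% of that stretch. At the transition state, Si5-C3 and Si5-C6 are about equally far along. On the matter of sequence, the blind forecast that the two bonds would change together along the path holds: along the path Si5-C3 and Si5-C6 change together.

How do the atoms stand near the product end? 99% into the stretch of the path in which the bonds change, the electronic energy at B3LYP-D3(BJ)/def2-SVP in the gas phase stands at 4.3 kcal/mol above the minimum at the reactant end of the path; Si5-C6 is 1.98 Å long (bond order 0.69), Si5-C3 is 2.64 Å long (0.06). One question remains, the shape of the whole path: the blind forecast that the path would run in one stage holds: along the path the bonds change in one stage.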